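`c1coc(/[CH:4]=[CH:8]/[CH:6]=[CH2:2])c1.CCC[CH:3]=[O:9]`

Notes to self on this cycloaddition. Start with the drawing: C4 carries the furan ring, C3 is the aldehyde carbon with the propyl chain on it, C2 is a bare methylene end, and O9 is the carbonyl oxygen of butanal. The reaction as drawn is `c1coc(/[CH:4]=[CH:8]/[CH:6]=[CH2:2])c1.CCC[CH:3]=[O:9]>>CCC[C@H:3]1[C@@H:4](c2ccco2)[CH:8]=[CH:6][CH2:2][O:9]1`. As drawn, from left to right, this step is a hetero-Diels-Alder reaction of a diene with a heterodienophile. The new bonds are C4-C3 and C2-O9. C3-O9 drops to a single bond, C4-C8 and C6-C2 drop to single bonds, and C8-C6 rises to a double bond. The product is a six-membered ring with one oxygen in it. The saddle point studied here is endo, with propyl as the reference group, and its reacting atoms form a ring of six.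

What would one expect from the structures alone? The forecaster reasoned that the carbonyl group would be a poor partner for an unactivated diene, because the carbon-oxygen double bond is strong and the orbital match mediocre. It expected a barrier above that of an all-carbon cycloaddition. The forecaster thought the furan ring would help somewhat by raising the diene's occupied orbital. The propyl group was expected to give no electronic activation. For the overall energy, the forecaster reasoned that trading two pi bonds for two new sigma bonds would be favourable. It expected the strong carbonyl pi bond and the lost conjugation with the furan ring to work against that gain. The forecaster concluded that the step would release less energy than a carbon-only analogue.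

Now the actual climb. Energies are given in electronic energy at ωB97M-V/def2-TZVP//B3LYP-D3(BJ)/def2-SVP in the gas phase and a barrier is counted from the separated molecules, unless something else is named. For this saddle point the calculation gives a barrier of 27.1 kcal/mol at ωB97M-V/def2-TZVP//B3LYP-D3(BJ)/def2-SVP in the gas phase, in electronic energy, above the separated molecules. The blind forecast of 32.0 kcal/mol for the barrier in electronic energy above the separated molecules at ωB97M-V/def2-TZVP//B3LYP-D3(BJ)/def2-SVP in the gas phase lies 4.9 kcal/mol over the calculated value.

That count starts from the separated molecules. The complex of the two partners is a starting point of its own, and from there the path has a barrier of 29.4 kcal/mol at ωB97M-V/def2-TZVP//B3LYP-D3(BJ)/def2-SVP in the gas phase, in electronic energy, above the complex of the two partners.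

Next, the same geometries at other levels: the barrier in electronic energy above the separated molecules in the gas phase, always with the saddle point and the minima on both sides as optimised at B3LYP-D3(BJ)/def2-SVP, comes to 23.4 kcal/mol at B3LYP-D3(BJ)/def2-SVP, 31.8 kcal/mol at B3LYP/6-31G(d), 23.9 kcal/mol at PBE0-D3(BJ)/def2-TZVP, 25.8 kcal/mol at ωB97X-D/def2-SVP and 27.1 kcal/mol at ωB97M-V/def2-TZVP. Going through the shifts, set against B3LYP-D3(BJ)/def2-SVP, B3LYP/6-31G(d)//B3LYP-D3(BJ)/def2-SVP raises the barrier, counted from the separated molecules, by 8.4 kcal/mol; both barriers are in electronic energy in the gas phase. Set against B3LYP-D3(BJ)/def2-SVP, ωB97X-D/def2-SVP//B3LYP-D3(BJ)/def2-SVP raises the barrier, counted from the separated molecules, by 2.4 kcal/mol; both barriers are in electronic energy in the gas phase. Set against B3LYP-D3(BJ)/def2-SVP, PBE0-D3(BJ)/def2-TZVP//B3LYP-D3(BJ)/def2-SVP moves the barrier, counted from the separated molecules, by 0.5 kcal/mol: the two values count as about the same; both barriers are in electronic energy in the gas phase.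

Continuum solvent comes last. For acetonitrile, at B3LYP-D3(BJ)/def2-SVP, in electronic energy, a conductor-like polarizable continuum model of acetonitrile in place of the gas phase raises the barrier, counted from the separated molecules, by 2.2 kcal/mol. With the second model, at B3LYP-D3(BJ)/def2-SVP, in electronic energy, the SMD (solvation model based on density) continuum model of acetonitrile in place of the gas phase raises the barrier, counted from the separated molecules, by 2.0 kcal/mol. For toluene, at B3LYP-D3(BJ)/def2-SVP, in electronic energy, a conductor-like polarizable continuum model of toluene in place of the gas phase raises the barrier, counted from the separated molecules, by 1.1 kcal/mol. Its second model completes the set: at B3LYP-D3(BJ)/def2-SVP, in electronic energy, the SMD (solvation model based on density) continuum model of toluene in place of the gas phase raises the barrier, counted from the separated molecules, by 1.5 kcal/mol.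

The step ends in the dihydropyran product `CCC[C@@H]1OCC=C[C@@H]1c1ccco1`. The path shows a -18.0 kcal/mol reaction energy at ωB97M-V/def2-TZVP//B3LYP-D3(BJ)/def2-SVP in the gas phase, in electronic energy, between the minima at the two ends of the path. The geometry's own level gives a -13.5 kcal/mol reaction energy at B3LYP-D3(BJ)/def2-SVP in the gas phase, in electronic energy, between the minima at the two ends of the path. The step has a -22.6 kcal/mol reaction energy at ωB97M-V/def2-TZVP//B3LYP-D3(BJ)/def2-SVP in the gas phase, in electronic energy, between the separate, relaxed molecules of the two sides. The blind forecast of -16.0 kcal/mol for the reaction energy in electronic energy between the separate, relaxed molecules of the two sides at ωB97M-V/def2-TZVP//B3LYP-D3(BJ)/def2-SVP in the gas phase lies 6.6 kcal/mol over the calculated value.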